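I open with the groups beside each moving bond. Here is the drawing `n1[c:7]([NH:6][C:5]([c:8]2[n:3]ccc(c2)Cl)=[O:4])[c:1]2ccc(cc2n1C)Oc1c2c(ncc1)cc(OC)c(c2)OC`, molecule A. Carbonyl carbon C5 carries a chloropyridine ring through C8, and the pyridine nitrogen N3 sits beside C8. Nitrogen N6 carries H6 and C7, a carbon of the pyrazole part of an indazole. Here is the drawing `c1cc2c(cc1C(=O)c1ccccc1)sc(=O)n2C[C:9](=[O:10])[NH:12][c:13]1nc(ccc1)C`, molecule B. Carbonyl carbon C9 carries a methylene group, and that group leads to the ring nitrogen of a benzothiazolone. Nitrogen N12 carries H12 and C13, a carbon of a methylpyridine ring.

I see the shared part at once. Each moving bond joins a carbonyl carbon to a nitrogen that holds a hydrogen and an aromatic ring. The step, each time, is a rotation about the carbon-nitrogen bond in an N-aryl amide. I also see the difference there: molecule A has a ring directly on the carbonyl carbon, and molecule B has a methylene group in that place. The origin of structures and energies is a neural network potential named OrbMol v2. I note the limits of my survey before I go on. A single transition state was computed per molecule, and others may exist. I take molecule A now.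

C7 and H6 of molecule A trade places: C7 is on the side of O4 at the outset, H6 at the finish. The torsion O4-C5-N6-H6 of molecule A moves from about 180° through 63° at the top to about 10°, and the torsion angle O4-C5-N6-C7 of molecule A goes from about 0° at the outset to -61° at the top and to about -165° at the finish. At the top C7 and H6 of molecule A straddle the carbonyl plane and lean toward O4. What does the moving bond do? C5-N6 of molecule A goes from 1.36 Å at the outset to 1.44 Å at the top and to 1.36 Å at the finish. What does the nitrogen do? The total of the bond angles around N6 of molecule A goes from 360° at the outset to about 335° at the top and to 360° at the finish. C5-O4 of molecule A reads 1.20 Å at the top, against 1.21 Å at the outset and 1.22 Å at the finish. Where does H6 go relative to the pyridine nitrogen? At the outset the distance H6···N3 of molecule A is 2.2 Å, at the top 3.5 Å, at the finish 3.8 Å. I check the neighbouring bonds as well. The twist about C7-N6 (zero when flat) of molecule A is about 75° at the outset, about 55° at the top and about 50° at the finish, and the group joined through C7-N6 of molecule A turns as well. The group joined through C5-C8 of molecule A turns as well. The potential approximates ωB97M-V with def2-TZVPD.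

I ask the same questions of molecule B. C13 and H12 of molecule B trade places: C13 is on the side of O10 at the outset, H12 at the finish. C9-N12 of molecule B moves from 1.36 Å through 1.44 Å at the top to 1.38 Å. A turn about C13-N12 of molecule B comes with the motion. I turn to the energies now. Values are gas-phase electronic energy, counted from the first minimum. I read a barrier of 18.0 kcal/mol for molecule A and a 13.0 kcal/mol barrier for molecule B. A single starting conformer stands behind each barrier. The step of molecule A ends 2.6 kcal/mol above its start, and I count 15.4 kcal/mol for the reverse step of molecule A. Counted from the start, the final form of molecule B is 3.0 kcal/mol higher. Molecule A has the higher barrier, 5.0 kcal/mol above that of molecule B. I look again at the outer parts of the drawings: molecule A holds a dimethoxyquinoline joined through oxygen, and molecule B holds a benzoyl group. The molecules differ in more than the groups beside the axis.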